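Which bonds have to be made and broken in `COC[C:3](=[CH2:2])[CH2:6][S@+:1](C)[CH2-:4]>>COC[C:3]([CH2:2][CH2:4][S:1]C)=[CH2:6]`, and what does each reacting atom bear on either side of the arrow?

The step drawn here, read from left to right, is a [2,3]-sigmatropic rearrangement of an allylic sulfonium or ammonium ylide.

C2-C4 forms and C6-S1 breaks: one new carbon-carbon bond, one lost carbon-sulfur bond. In the same step C3-C6 rises to a double bond and C2-C3 drops to a single bond. S1-C4 is drawn as a single bond on both sides of the arrow, so S1 remains attached to C4.

In the reactant, S1 is a three-connected sulfur with a formal positive charge, and it is drawn as a stereocentre. It bears a methyl group, the methylene C4 with its formal negative charge, and the methylene C6. The two formal charges stand on the bonded atoms S1 and C4, and the molecule as drawn is neutral overall. C6 links S1 to C3. C3 is the inner carbon of the alkene, doubly bonded to the terminal methylene C2, and it also carries the methoxymethyl group, a methylene joined to the oxygen of a methoxy unit. That group and the methyl group on S1 stand outside the reacting atoms and keep their bonds. At the saddle point, S1, C4, C2, C3 and C6 form a ring of five atoms.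

The product `[CH2:6]=[C:3]([CH2:2][CH2:4][S:1]C)COC` is a neutral sulfide. The C2-C4 bond is what is new in it: an open chain now runs from C3 through C2 and C4 to S1, a two-connected sulfur bearing C4 and the methyl group, and C6 is the terminal methylene of the alkene at C3.

Counted from the reactant at its lowest located minimum; in this class one molecule passes through the saddle point; all at B3LYP-D3(BJ)/def2-SVP in the gas phase, the geometries and harmonic frequencies too.

Vibrations keep half a quantum each even at absolute zero: the zero-point energy; its change on the way to the saddle point goes into the barrier.

A correction of -1.0 kcal/mol leads from 3.1 kcal/mol in electronic energy to 2.1 kcal/mol with zero-point energy.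

Over 31 counted reactions of the class: a median of -0.8 kcal/mol, -1.2 kcal/mol to -0.5 kcal/mol for four in five.

Among these reactions a correction of -0.8 kcal/mol brought the electronic barrier to the one with zero-point energy, within a margin of 0.4 kcal/mol, in at least four cases in five.

For this reaction the median correction gives 2.3 kcal/mol, the computed barrier 2.1 kcal/mol: a gap of 0.2 kcal/mol, inside the margin.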